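`N/[CH:2]=[CH:4]\[C:7](=O)[CH2:8]O`

Student: From this one reactant I find two saddle points that seem to do the same thing; what separates them?

Tutor: Begin with the bonds. In both channels C8-C2 forms and C8-C7 breaks. The labelled reactant is `N/[CH:2]=[CH:4]\[C:7](=O)[CH2:8]O`. Here C8 is the methylene carbon that carries the hydroxyl group, and it is bonded to the carbonyl carbon C7. C7 is bonded to C4, C4 is doubly bonded to C2, and C2 carries the amino group. In the product the hydroxymethyl group sits on C2. C4-C2 drops to a single bond, and C7-C4 rises to a double bond, so that C4, C7 and the oxygen form a ketene unit. The whole change reads `N/[CH:2]=[CH:4]\[C:7](=O)[CH2:8]O>>N[CH:2]([CH:4]=[C:7]=O)[CH2:8]O`.

The four reacting atoms C8, C7, C4 and C2 form a ring of four atoms at the transition state, in both channels alike.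

Where, then, is the fork? There is none: the bonds are the same, and the two channels are one and the same reaction. Any gap between their numbers comes only from the shapes of the structures computed, not from the hand or stereo mark drawn. Channel 1 gives `N[CH:2]([CH:4]=[C:7]=O)[CH2:8]O`, drawn with no stereo mark at C2. Channel 2 gives `N[C@@H:2]([CH:4]=[C:7]=O)[CH2:8]O`, drawn with a defined centre at C2. The hand drawn is arbitrary: the reactant is achiral, so the reaction gives both enantiomers. In the product C2 bears four different groups: the amino group, a hydrogen, the hydroxymethyl group and the ketene arm.

That leaves open questions. How far apart are C8 and its two partners at each saddle point? Do the two saddle points differ in geometry or in charge? How high is each barrier, and how do the two product sides compare in energy?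

Take the geometry. One word on terms: by bond order is meant the Wiberg bond order in the IAO basis, by charge the IAO charge, at B3LYP-D3(BJ)/def2-SVP on the data set's geometries. For the migrating carbon in the first saddle point, the calculation gives that C8-C7 at the transition state of channel 1, 2.11 Å, is shorter than C8-C2, 2.27 Å. Turning to the second saddle point, the calculation gives that C8-C2 at the transition state of channel 2, 2.27 Å, is longer than C8-C7, 2.12 Å. On where each saddle point stands between its two sides, the transition state is central in both channels. Setting the two pictures side by side, the calculation finds that the two channels are about the same in the C8-C2 distance, the C8-C7 distance, the charge on C8, the charge on C7 and the charge on C2, all at the transition state.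

Now the energies, and a convention is needed here: energies are given in electronic energy at B3LYP-D3/TZVP in the gas phase, unless something else is named, and a barrier is counted from the reactant as the data set optimised it on its own. The energies are the RGD1 data set's own, at B3LYP-D3/TZVP; the set assigned each saddle point to its reaction with a trained classifier and reports no path followed from any of them at a DFT level; bond orders and charges are ours, at B3LYP-D3(BJ)/def2-SVP on the data set's geometries.

How high is the saddle point in each case? The calculation gives that the barrier in electronic energy at B3LYP-D3/TZVP in the gas phase (above the reactant as the data set optimised it on its own) on channel 1, 69.4 kcal/mol, and that on channel 2, 69.7 kcal/mol, are about the same. And the two product sides? According to the calculation, the reaction energy in electronic energy at B3LYP-D3/TZVP in the gas phase (between the molecules of the two sides, each as the data set optimised it on its own) on channel 1, 15.6 kcal/mol, and that on channel 2, 15.6 kcal/mol, are about the same.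

What remains is the gap between the two barriers and what may be said of it. The calculation finds that the barrier in electronic energy at B3LYP-D3/TZVP in the gas phase (above the reactant as the data set optimised it on its own) of channel 2 and that of channel 1 lie 0.3 kcal/mol apart, which counts as about the same. As for a verdict, channel 1 and channel 2 are the same reaction, and their saddle points lie too close to name a winner.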